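In `[CH2:5]=[C:4](F)[CH:8]=[O:7]`, the fluorine sits on C4, the inner carbon of the carbon-carbon double bond; C5 is the methylene end of that bond, and C8, next to C4, is an aldehyde carbon with a double bond to O7. In `[CH:9]1=[CH:6]C1`, a three-membered ring, C6 and C9 are joined by the double bond and each carries one hydrogen, and a methylene group links them to close the ring. The step as drawn is `F[C:4](=[CH2:5])[CH:8]=[O:7].C1[CH:6]=[CH:9]1>>F[C:4]1=[CH:8][O:7][C@@H:9]2C[C@@H:6]2[CH2:5]1`. As drawn, from left to right, this step is a hetero-Diels-Alder reaction of a heterodiene with an alkene. Two bonds are new on the product side: C5-C6 forms between the methylene end and one ring carbon, and O7-C9 forms between the oxygen and the other. C5-C4, C8-O7 and C6-C9 each drop to a single bond, and C4-C8 rises to a double bond. The product `F[C:4]1=[CH:8][O:7][C@@H:9]2C[C@@H:6]2[CH2:5]1` has a six-membered ring of C4, C8, O7, C9, C6 and C5, fused at C6-C9 to a three-membered ring. The geometries come from B3LYP-D3(BJ)/def2-SVP and stay the same at both levels; each reaction energy is taken between the separate, relaxed molecules of the two sides; the energies are electronic, in the gas phase. This step's reaction energy reads -55.6 kcal/mol at B3LYP-D3(BJ)/def2-SVP and -49.3 kcal/mol at B3LYP-D3(BJ)/def2-TZVP; that is a shift of +6.3 kcal/mol. Within the class, over 174 counted steps, the shift has a median of +7.1 kcal/mol, eight of ten from +6.6 kcal/mol to +7.9 kcal/mol; this step is among those counted and lies under that span. Given a further step of the class, the class's rule gives its reaction energy at B3LYP-D3(BJ)/def2-TZVP as the one at B3LYP-D3(BJ)/def2-SVP plus 7.1 kcal/mol, with a margin of 0.8 kcal/mol, as far as that span reaches from the median; the margin tells how well the one level can stand in for the other in this class, not how accurate either is. Applied to this step, the rule turns -55.6 kcal/mol into -48.5 kcal/mol (plus 7.1 kcal/mol); the value computed at B3LYP-D3(BJ)/def2-TZVP is -49.3 kcal/mol, 0.8 kcal/mol away, inside the margin; since the margin is the span's longer side, a step beyond the end nearer the median can still lie inside it.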